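A: The forecaster had one drawing to look at: `n1(c(c[n:2]n(CCN2CCN(c3c(cccc3)OC)CC2)c1=O)=O)C.c1cc(ccc1[CH2:9][Br:3])F>>c1c(c(ccc1)OC)N1CCN(CCn2[n+:2]([CH2:9]c3ccc(cc3)F)cc(n(C)c2=O)=O)CC1.[Br-:3]`. It also saw the bonds that change, the level, the medium and what was asked. It saw no number of the calculation.

B: What does the drawing itself offer?

A: N2 is a ring nitrogen of the substrate, bonded to the ring nitrogen that bears the ethyl chain to the piperazine. C9 is the methylene carbon of the fluorobenzyl bromide, bonded to Br3. N2-C9 forms and C9-Br3 breaks. Two neutral reactants give a cation and a bromide anion. As drawn, the step is a substitution of halide by the ring nitrogen of a pyridine-type heteroarene.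

B: How did the forecaster reason toward a barrier?

A: The forecaster reasoned that nothing but the attraction within the pair would stabilize the separating charge. It reasoned that N2 would be a poor nucleophile because two carbonyl groups drain its ring. It thought that a positive charge on this ring would be costly.

B: And the electrophile?

A: The forecaster expected the benzylic position and a good leaving group to compensate in part. The forecaster concluded that the barrier should stand above that of a simple pyridine-type nucleophile.

B: What should the two bonds look like at the saddle point?

A: The forecaster expected the carbon-bromine bond to be stretched well beyond its normal length. It reasoned that a weak nucleophile would have to wait for the leaving group to depart, so the forming nitrogen-carbon bond should be long.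

B: Now the calculation. How high is the barrier?

A: The energies and coordinates rest on OrbMol v2, a neural network potential. Energies are gas-phase electronic energy, counted from the two partners' complex, unless said otherwise. The step carries a 38.2 kcal/mol barrier. The blind guess of 30.0 kcal/mol for the barrier proved 8.2 kcal/mol too low. The path was followed from one initial conformer.

B: What do the bonds look like at the transition state?

A: Wiberg bond orders and charges were computed with GFN2-xTB. The transition state has an N2-C9 bond order of 0.35 in the transition state alongside a C9-Br3 bond order of 0.42. The three reacting atoms stand with N2-C9-Br3 at 163° at the transition state.

B: Take N2-C9 by itself. What are its lengths?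

A: The product has N2-C9 measuring 1.50 Å at the path's end. The saddle point shows an N2-C9 distance of 1.93 Å in the transition state. The forecast of 2.05 Å for N2-C9 proved 0.12 Å too long.

B: And C9-Br3?

A: The reactant side has C9-Br3 of length 1.96 Å at the path's start. The transition state gives a C9-Br3 distance of 2.65 Å in the transition state. The forecast of 2.55 Å for C9-Br3 ended up 0.10 Å too short. The potential imitates ωB97M-V/def2-TZVPD.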